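`C[C@:8](c1ncco1)([CH2:1][CH:5]=[CH2:2])[CH:7]=[CH2:4]`

Notes to self, the oxazole substrate. C8 is a quaternary carbon with four different groups: a methyl, an oxazole ring bonded through the ring carbon that lies between oxygen and nitrogen, a vinyl group attached through C7, and an allyl group attached through C1. C7 is a methine carbon double-bonded to the terminal methylene C4. C1 is a methylene joined to the methine C5, and C5 is double-bonded to the terminal methylene C2.

Written out with labels, the step is `C[C@:8](c1ncco1)([CH2:1][CH:5]=[CH2:2])[CH:7]=[CH2:4]>>C/[C:8](c1ncco1)=[CH:7]\[CH2:4][CH2:2][CH:5]=[CH2:1]`.

Walk along the carbons in the order C2, C5, C1, C8, C7, C4. That is a chain of six carbons with a double bond at each end and the single bond C1-C8 in the middle. The two chain ends, C2 and C4, are both unsubstituted methylenes, and they are the pair that get joined: C2-C4 forms. C1-C8 breaks, which cuts the allyl group away from the quaternary carbon. One carbon-carbon bond forms and one breaks in the same step, and the two double bonds change places along the chain.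

On the allyl side, C5-C1 rises to a double bond and C2-C5 drops to a single bond, so the product ends in a new terminal vinyl group made of C5 and C1. On the other side, C8-C7 rises to a double bond and C7-C4 drops to a single bond. C8 keeps its methyl and its oxazole ring, and these now sit on an alkene carbon. The stereocentre at C8 is gone, and the product is drawn as one alkene isomer. In the optimised saddle point the reacting atoms form a ring of six atoms, a chair.

How high is this step?

No structure was relaxed in a solvent: each number there rests on single points at the gas-phase geometries and is set against the gas phase; energies are electronic, at B3LYP-D3(BJ)/def2-SVP, the barrier counted from the minimum at the reactant end of the path; 0.5 kcal/mol or less counts as about the same.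

For this shift along the chain the calculation finds a barrier of 25.5 kcal/mol in the gas phase.

In acetonitrile the conductor-like model raises the barrier by 0.3 kcal/mol and SMD leaves it unchanged to the tenth of a kcal/mol: both count as about the same as in the gas phase.

In toluene the conductor-like model raises the barrier by 0.2 kcal/mol and SMD lowers it by 0.3 kcal/mol: both count as about the same as in the gas phase.

Acetonitrile and toluene leave the barrier about where the other does, 0.1 kcal/mol apart, both in the conductor-like model.

The charges are IAO charges.

The labelled atoms as drawn are the six chain carbons C1, C2, C4, C5, C7 and C8, where C2-C4 forms, C1-C8 breaks, C5-C1 rises to a double bond, C8-C7 rises to a double bond, C2-C5 drops to a single bond and C7-C4 drops to a single bond.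

At the transition state the labelled atoms bear about as much charge, signs aside, as at the reactant end of the path.

Take 100 steps computed alike whose labelled atoms bear about as much charge, signs aside, at the transition state: acetonitrile in the conductor-like model lowers the barrier in 48 of them, leaves it about the same in 35 and raises it in 17; this step is among the 35 with about the same barrier; in SMD acetonitrile leaves this step's barrier about the same. This step's gas-phase barrier is better taken from ωB97M-V/def2-TZVP, which on the same geometries gives 34.1 kcal/mol.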